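A: The step as drawn: `O([C@@H]1[C@@H]2[C@](O)([C@@H](C(O)=O)[C@H](C)C1)[C@]([CH:8]=[O:2])(C)CC2(C)C)C(C)=O.[C:3]1([N:5]2[C@@H](CCC2)C([OH:7])=O)CCOC[CH:10]=1>>[C@@]12([C@@H](C(=O)O)[C@H](C)C[C@H](OC(=O)C)[C@H]1C(C)(C[C@@]2([C@@H:8]([C@H:10]1COCC/[C:3]1=[N+:5]1/[C@H](C(=O)[O-:7])CCC1)[OH:2])C)C)O`. C8 is the aldehyde carbon of the substrate, double-bonded to O2 and bonded to a ring carbon that carries a methyl group. In the pyranone proline enamine, C10 is double-bonded to C3, and C3 bears N5, the ring nitrogen of proline. The carboxylic acid group on the carbon next to N5 contains O7 and H7.

B: Which bonds change?

A: C8-C10 forms and O2-H7 forms, while H7-O7 breaks. C3-C10 turns into a single bond, N5-C3 turns into a double bond, and C8-O2 drops to a single bond. The product carries a positive charge on N5 and a negative charge on O7. In kind, the step is an addition of a proline enamine to an aldehyde.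

B: How high is the saddle point of this step? Is there one number for it, and in which kind of energy?

A: For the numbers, barriers count from the separated molecules, in gas-phase electronic energy, save where noted. A neural network potential named OrbMol v2 supplied the structures and energies. This step has a 13.0 kcal/mol barrier, in electronic energy, above the separate molecules. One initial conformer lies behind the barrier.

B: That is the bare electronic energy. What does free energy make of it?

A: In the treatment of low modes used here, each vibration's entropy lies between that of a harmonic oscillator and that of a free rotor, closer to the rotor the softer the vibration, while zero-point energy and enthalpy stay harmonic. Free energy (Grimme's treatment of low modes, 298 K, 1 atm) in place of electronic energy lifts the barrier from the separate molecules by 17.9 kcal/mol.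

B: And the number itself?

A: In free energy this step carries a 30.9 kcal/mol barrier, in free energy, above the isolated molecules.

B: The two partners can also sit together as a pair. Where does the count begin then?

A: The electronic barrier is 10.3 kcal/mol higher from the complex of the two partners than from the isolated molecules. Here the step shows a 23.3 kcal/mol barrier, in electronic energy, above the complex of the two partners. Beside it stands a 25.6 kcal/mol barrier, in free energy, above the complex of both partners.

B: And where does the step lead?

A: The step shows a 6.9 kcal/mol reaction energy, in electronic energy, between the minima at either end (from the complex, not from the separated molecules). The potential imitates ωB97M-V with def2-TZVPD. To agree with DFT on like steps, the energy of the saddle point was lowered by three tenths of a kcal/mol. Zero-point energy is missing from the electronic energies, and a hydrogen moves in this step. Not drawn is a hydrogen bond at the transition state and at the end, from a hydroxyl hydrogen of the substrate to O2.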